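`C[C:4]1(C)[S:2][CH:1]=[CH:8][CH:7]=[C:5]1c1ccccn1`

On the ring of the reactant, C4 carries two methyl groups and is bonded to the sulfur atom S2, and the neighbouring C5 carries a pyridine ring, attached through the carbon next to the pyridine nitrogen; the reaction as drawn is `C[C:4]1(C)[S:2][CH:1]=[CH:8][CH:7]=[C:5]1c1ccccn1>>C[C:4](C)=[C:5](c1ccccn1)/[CH:7]=[CH:8]\[CH:1]=[S:2]`. The step drawn here, read from left to right, is a six-electron ring opening of a 2H-thiopyran, in which the bond from sulfur to the saturated ring carbon breaks, to an open-chain thiocarbonyl compound with a cis middle double bond. In the six-membered ring of the reactant, C1, C7 and C8 each bear one hydrogen, and S2 has C1 and C4 as its two neighbours. S2-C4 is the one bond that breaks. C8-C1 drops to a single bond and C5-C7 drops to a single bond. S2-C1 rises to a double bond, C4-C5 rises to a double bond and C7-C8 rises to a double bond. New in the product is an open chain with two double-bonded ends: S2 is a terminal sulfur whose one neighbour is C1, which bears a hydrogen, and C4, with its two methyl groups, is double-bonded to C5, which bears the pyridine ring. Counted from the reactant at its lowest located minimum: electronic energies, gas phase, geometries from B3LYP-D3(BJ)/def2-SVP throughout. The barrier of this step: 23.6 kcal/mol at B3LYP/def2-SVP; 24.0 kcal/mol at B3LYP-D3(BJ)/def2-SVP; the move, +0.4 kcal/mol. The median move among 290 steps of its class computed alike is +0.1 kcal/mol; eight of ten moves range from -0.1 kcal/mol to +0.5 kcal/mol: this step lies inside that span. A small median move, +0.1 kcal/mol: the allowance is what to mind; on a next step computed alike the B3LYP/def2-SVP barrier and the class's median together estimate the barrier that B3LYP-D3(BJ)/def2-SVP would give, allowance 0.4 kcal/mol: in eight of ten cases or more a counted step stayed within the allowance. With nothing added this step's barriers at B3LYP/def2-SVP and at B3LYP-D3(BJ)/def2-SVP lie 0.4 kcal/mol apart; the class's median added gives a sum of 23.7 kcal/mol, 0.3 kcal/mol away: within the allowance. This step belongs to the 290 steps counted. With the geometries unchanged, a better level, ωB97M-V/def2-TZVP, gives this step a barrier of 31.4 kcal/mol.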